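Question: for the rearrangement `C[N:6](O)[C:7](=O)C[C:3](N)=[O:8]>>C[N:6](O)[C:3]1(N)C[C:7](=O)[O:8]1`, how does the computed barrier depend on the level of theory at which the energies of the same geometries are evaluated?

Answer. Start from the reactant `C[N:6](O)[C:7](=O)C[C:3](N)=[O:8]` as drawn. N6 carries a methyl group and a hydroxyl group and is bonded to the carbonyl carbon C7. A methylene group links C7 to a second carbonyl carbon, C3, which bears an amino group and the doubly bonded oxygen O8. In the product `C[N:6](O)[C:3]1(N)C[C:7](=O)[O:8]1` the nitrogen with its methyl and hydroxyl groups stands on C3, next to the amino group, and O8 bridges C3 and C7. The product holds a four-membered ring made of C3, the methylene carbon, C7 and O8, and C7 keeps its own carbonyl oxygen outside that ring.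

Reading one structure against the other gives the list of changes. N6-C7 breaks. N6-C3 forms. C7-O8 forms. C3-O8 drops to a single bond. The nitrogen group thus moves from one carbonyl carbon to the other while the oxygen comes to bridge the two, and at the saddle point the reacting atoms N6, C7, O8 and C3 form a ring of four atoms.

The saddle point and the minima on both sides of it were optimised at B3LYP-D3(BJ)/def2-SVP in the gas phase; every other level enters as a single point on those geometries. Two questions are open. How high is the climb from the reactant minimum to this four-atom exchange? And by how much does the answer differ when the energies of these geometries are taken at another level?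

A convention is needed at this point: energies are given in electronic energy at B3LYP-D3(BJ)/def2-SVP in the gas phase, unless something else is named, and a barrier is counted from the minimum at the reactant end of the path.

The shifts come ahead of the barriers, with the geometry's own level as the starting point. For the one triple-zeta level, going from B3LYP-D3(BJ)/def2-SVP to M06-2X/def2-TZVP//B3LYP-D3(BJ)/def2-SVP, in electronic energy in the gas phase, lowers the barrier, counted from the minimum at the reactant end of the path, by 2.4 kcal/mol. For the other triple-zeta level, going from B3LYP-D3(BJ)/def2-SVP to ωB97M-V/def2-TZVP//B3LYP-D3(BJ)/def2-SVP, in electronic energy in the gas phase, lowers the barrier, counted from the minimum at the reactant end of the path, by 4.9 kcal/mol.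

Now the barriers themselves, beginning with the level of the geometries. In the calculation, on the geometries optimised at B3LYP-D3(BJ)/def2-SVP, the saddle point's and those of the minima on both sides, the barrier in electronic energy above the minimum at the reactant end of the path in the gas phase comes to 75.4 kcal/mol at B3LYP-D3(BJ)/def2-SVP, 76.4 kcal/mol at B3LYP/def2-SVP, 72.9 kcal/mol at M06-2X/def2-TZVP and 70.5 kcal/mol at ωB97M-V/def2-TZVP.

What remains is the energy difference between the two minima, taken level by level in the same order. At the geometry's own level the step has a reaction energy of 29.9 kcal/mol in electronic energy between the minima at the two ends of the path at B3LYP-D3(BJ)/def2-SVP in the gas phase. The single points with the same basis set yield a reaction energy of 30.0 kcal/mol in electronic energy between the minima at the two ends of the path at B3LYP/def2-SVP//B3LYP-D3(BJ)/def2-SVP in the gas phase. Next comes a reaction energy of 23.9 kcal/mol in electronic energy between the minima at the two ends of the path at M06-2X/def2-TZVP//B3LYP-D3(BJ)/def2-SVP in the gas phase. The list closes with a reaction energy of 22.6 kcal/mol in electronic energy between the minima at the two ends of the path at ωB97M-V/def2-TZVP//B3LYP-D3(BJ)/def2-SVP in the gas phase.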